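`N#CC[C:4](CC#N)([C:8](=[O:2])[O-:6])[N+:7](=O)[O-]`

Which groups sit at the reacting atoms? C4 is a quaternary carbon. It bears two cyanomethyl groups, a nitro group bound through N7 and a carboxylate group bound through C8. O6 of that carboxylate carries the negative charge as drawn, and O2 is the doubly bonded oxygen. The step reads `N#CC[C:4](CC#N)([C:8](=[O:2])[O-:6])[N+:7](=O)[O-]>>N#CC[C:4](CC#N)=[N+:7]([O-])[O-].[C:8](=[O:2])=[O:6]`.

The step drawn here, read from left to right, is a loss of carbon dioxide from a nitroacetate anion.

What has to change in the drawing? The one bond drawn as breaking is C8-C4. On the right-hand side O6-C8 rises to a double bond, so C8 leaves with O2 and O6 as carbon dioxide. C4-N7 rises to a double bond as well. C4 keeps its two cyanomethyl groups, and both oxygens on N7 are now drawn with a negative charge.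

How high should the barrier be? The forecaster reasoned that the electron pair of the breaking bond would stay on C4 and pass at once into the nitro group. It thought the nitro group about the best acceptor for such a step. The forecaster argued that the two cyanomethyl groups would pull electron density from C4 and help carry the developing negative charge. The forecaster inferred that these effects would lower the barrier.

Which way should the energy of the whole step go? The forecaster reasoned that the strong double bond of carbon dioxide and the conjugation of the product anion would pay for the broken carbon-carbon bond. It expected the step to be downhill in electronic energy.

Now the height of the saddle point. Here the level is ωB97M-V/def2-TZVP//B3LYP-D3(BJ)/ma-def2-SVP (with p functions on hydrogen) in a conductor-like polarizable continuum model of water, energies are told in electronic energy and a barrier is measured from the reactant at its lowest located minimum, save where something else is named; the geometries were optimised in that medium too. The step faces a barrier that comes to 12.9 kcal/mol in electronic energy above the reactant at its lowest located minimum at ωB97M-V/def2-TZVP//B3LYP-D3(BJ)/ma-def2-SVP (with p functions on hydrogen) in a conductor-like polarizable continuum model of water. The blind forecast of 17.0 kcal/mol for the barrier in electronic energy above the reactant at its lowest located minimum at ωB97M-V/def2-TZVP//B3LYP-D3(BJ)/ma-def2-SVP (with p functions on hydrogen) in a conductor-like polarizable continuum model of water turned out 4.1 kcal/mol too high.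

Does that number stay put when the kind of energy changes? Bare electronic energy was the starting point, and the other kinds can be taken one at a time. Zero-point energy comes next, and with it the step has a barrier that comes to 11.2 kcal/mol in electronic energy with zero-point energy above the reactant at its lowest located minimum at ωB97M-V/def2-TZVP//B3LYP-D3(BJ)/ma-def2-SVP (with p functions on hydrogen) in a conductor-like polarizable continuum model of water. Enthalpy brings a barrier that comes to 11.4 kcal/mol in enthalpy above the reactant at its lowest located minimum at ωB97M-V/def2-TZVP//B3LYP-D3(BJ)/ma-def2-SVP (with p functions on hydrogen) in a conductor-like polarizable continuum model of water. The harmonic treatment gives a barrier that comes to 10.8 kcal/mol in free energy (harmonic, 1 atm) above the reactant at its lowest located minimum at ωB97M-V/def2-TZVP//B3LYP-D3(BJ)/ma-def2-SVP (with p functions on hydrogen) in a conductor-like polarizable continuum model of water. The treatment of the low modes then gives a barrier that comes to 10.9 kcal/mol in free energy (low modes after Grimme, 1 atm) above the reactant at its lowest located minimum at ωB97M-V/def2-TZVP//B3LYP-D3(BJ)/ma-def2-SVP (with p functions on hydrogen) in a conductor-like polarizable continuum model of water.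

One choice remains for a free energy. The standard state of the free energy of a dissolved species is the reference pressure or concentration at which that species is counted. With the harmonic treatment, the new reference gives a barrier that comes to 10.8 kcal/mol in free energy (harmonic, 1 M) above the reactant at its lowest located minimum at ωB97M-V/def2-TZVP//B3LYP-D3(BJ)/ma-def2-SVP (with p functions on hydrogen) in a conductor-like polarizable continuum model of water. With the low modes after Grimme, the step has a barrier that comes to 10.9 kcal/mol in free energy (low modes after Grimme, 1 M) above the reactant at its lowest located minimum at ωB97M-V/def2-TZVP//B3LYP-D3(BJ)/ma-def2-SVP (with p functions on hydrogen) in a conductor-like polarizable continuum model of water.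

Where does the step lead? The step ends with a 2.7 kcal/mol reaction energy in electronic energy between the minima at the two ends of the path at B3LYP-D3(BJ)/ma-def2-SVP (with p functions on hydrogen) in a conductor-like polarizable continuum model of water. It also has a 4.1 kcal/mol reaction energy in electronic energy between the minima at the two ends of the path at ωB97M-V/def2-TZVP//B3LYP-D3(BJ)/ma-def2-SVP (with p functions on hydrogen) in a conductor-like polarizable continuum model of water. The step further shows a 7.3 kcal/mol reaction energy in electronic energy between the separate, relaxed molecules of the two sides at ωB97M-V/def2-TZVP//B3LYP-D3(BJ)/ma-def2-SVP (with p functions on hydrogen) in a conductor-like polarizable continuum model of water. The blind forecast of -8.0 kcal/mol for the reaction energy in electronic energy between the separate, relaxed molecules of the two sides at ωB97M-V/def2-TZVP//B3LYP-D3(BJ)/ma-def2-SVP (with p functions on hydrogen) in a conductor-like polarizable continuum model of water turned out 15.3 kcal/mol too low.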